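Trust nothing that cannot be checked against the structures. At the reactant end of the path stand two molecules, and every bond in them is still as drawn on the left of this reaction: `C1CO[B:1]([CH2:2][C:5]#[CH:9])O1.c1coc([CH:6]=[O:7])n1>>c1coc([C@H:6]([CH:9]=[C:5]=[CH2:2])[O:7][B:1]2OCCO2)n1`. B1 sits in a five-membered ring with two oxygen atoms and carries one chain outside that ring: C2 is a methylene carbon, C5 is joined to it, and C9-C5 is a triple bond whose end C9 bears a hydrogen. The other molecule is an aldehyde: C6 is double-bonded to O7, holds a hydrogen, and stands on a five-membered ring with one oxygen and one nitrogen. The right side of the drawing demands three things: C9-C6 forms, B1-O7 forms, and C2-B1 breaks. In the same drawing C5-C2 rises to a double bond, O7-C6 drops to a single bond, and C9-C5 drops to a double bond. Trace these bonds and they close on themselves through B1, C2, C5, C9, C6 and O7. The step drawn here, read from left to right, is a propargylboration of an aldehyde, in which the far end of the triple bond takes the carbonyl carbon over a ring of six.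

All of that is a claim about a drawing, and a drawing carries neither energy nor distance. Two conventions have to be fixed before any number can be tested. Here the level is B3LYP-D3(BJ)/def2-SVP in the gas phase, energies are told in electronic energy and a barrier is measured from the complex of the two partners, save where something else is named. Bond orders are Wiberg bond orders in the IAO basis.

How far from B1 does O7 stand, and how far from C6 does C9? At 2% of the stretch of the path in which the bonds change, the electronic energy at B3LYP-D3(BJ)/def2-SVP in the gas phase is 5.3 kcal/mol above the complex of the two partners, with C9-C6 at 2.87 Å (bond order 0.03), B1-O7 at 2.22 Å (0.14), C2-B1 at 1.59 Å (0.91).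

Where on the path does the transition state lie? The transition state is reached at 51% of the stretch of the path in which the bonds change. Judged by how far the bond changes have come, the transition state is early. And how high does it stand? The calculation gives a 15.8 kcal/mol barrier at B3LYP-D3(BJ)/def2-SVP in the gas phase, in electronic energy, above the complex of the two partners. Beside it stands a 19.0 kcal/mol barrier at ωB97M-V/def2-TZVP//B3LYP-D3(BJ)/def2-SVP in the gas phase, in electronic energy, above the complex of the two partners. The path has a single stage.

Which has come further at that saddle point, B1-O7 or C9-C6? At the transition state, B1-O7 is further along than C9-C6.

Do B1-O7 and C2-B1 change together, or one after the other? Along the path C2-B1 lags behind B1-O7. B1-O7 is half changed at 40% of the stretch of the path in which the bonds change, and C2-B1 is half changed at 65% of that stretch. What of C9-C6, the other new bond? C9-C6 is half changed at 61% of that stretch.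

What remains of C2-B1 past the saddle point? At 75% of the stretch of the path in which the bonds change, the electronic energy at B3LYP-D3(BJ)/def2-SVP in the gas phase is 2.0 kcal/mol above the complex of the two partners, with C9-C6 at 1.72 Å (bond order 0.78), B1-O7 at 1.43 Å (0.94), C2-B1 at 1.99 Å (0.32). At 75% of that stretch the path is not yet at its end: the energy there lies 35.0 kcal/mol above the minimum at the product end of the path. The step has a reaction energy of -33.0 kcal/mol at B3LYP-D3(BJ)/def2-SVP in the gas phase, in electronic energy, between the minima at the two ends of the path.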